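`C[C@@H:2]([C:5](=O)O)[CH2:4]N`

Let us start with the bonds, class. One bond has to be made: C5-H4 forms. Two have to go: C4-H4 breaks, and C2-C5 breaks. Here is the whole change with its labels: `C[C@@H:2]([C:5](=O)O)[CH2:4]N>>C/[CH:2]=[CH:4]/N.O=[CH:5]O`.

Now look at the starting molecule, `C[C@@H:2]([C:5](=O)O)[CH2:4]N`. C2 is the stereocentre; it carries a methyl group, the carboxylic acid carbon C5 and the methylene carbon C4. C4 in turn carries the amino group and the hydrogen H4. What comes out? An enamine, `C/[CH:2]=[CH:4]/N`, and formic acid, `O=CO`. In the drawn structures C2-C4 rises to a double bond, while H4 ends up on the acid carbon.

Which atoms take part? H4, C4, C2 and C5, and at the transition state these reacting atoms form a ring of four atoms.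

So you have three things to ask. Where along the path does the transition state lie? Do the hydrogen shift and the cleavage of the carbon-carbon bond go together, or one after the other? And how high is the barrier?

Two conventions come in here, and then we walk. On the bookkeeping of bonds, bond orders are Wiberg bond orders in the IAO basis and charges are IAO charges. On the energies, unless something else is named, an energy here is an electronic energy at B3LYP-D3(BJ)/def2-SVP in the gas phase, and a barrier is counted from the minimum at the reactant end of the path.

Begin at the reactant end and keep your eye on H4 and on its two carbon neighbours. In the calculation, 2% into the stretch of the path in which the bonds change, the electronic energy at B3LYP-D3(BJ)/def2-SVP in the gas phase stands at 32.7 kcal/mol above the minimum at the reactant end of the path; C5-H4 is 1.85 Å long (bond order 0.06), C4-H4 is 1.25 Å long (0.83), C2-C5 is 1.52 Å long (0.94).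

Where is the top of the path? The computed path places it plainly: the transition state lies at 30% of the stretch of the path in which the bonds change. Look at the same three bonds there, and you find that 30% into the stretch of the path in which the bonds change, the electronic energy at B3LYP-D3(BJ)/def2-SVP in the gas phase stands at 72.5 kcal/mol above the minimum at the reactant end of the path; C5-H4 is 1.27 Å long (bond order 0.66), C4-H4 is 1.91 Å long (0.16), C2-C5 is 1.56 Å long (0.87).

How do the bond changes compare at that place? For the hydrogen's new bond, at the transition state, C2-C5 is less advanced than C5-H4.

Now walk on toward the products, and this time watch the link between the stereocentre and the acid carbon. On that side of the path, 74% into the stretch of the path in which the bonds change, the electronic energy at B3LYP-D3(BJ)/def2-SVP in the gas phase stands at 51.0 kcal/mol above the minimum at the reactant end of the path; C5-H4 is 1.11 Å long (bond order 0.89), C4-H4 is 2.41 Å long (0.00), C2-C5 is 1.96 Å long (0.37).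

That brings you to the question of sequence. Do the changes come together? As for the new bond to hydrogen and the carbon-carbon bond, along the path C5-H4 changes before C2-C5. For the old bond to hydrogen the calculation has a statement too: along the path C2-C5 lags behind C4-H4. And does the path pause anywhere between these events? The calculation finds that along the path the bonds change in one stage.

The last question is the height. The path we walked has a 72.5 kcal/mol barrier in electronic energy above the minimum at the reactant end of the path at B3LYP-D3(BJ)/def2-SVP in the gas phase. With the energy taken again on the same geometries, the result is a 75.2 kcal/mol barrier in electronic energy above the minimum at the reactant end of the path at ωB97M-V/def2-TZVP//B3LYP-D3(BJ)/def2-SVP in the gas phase.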